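`N#C[C:6]1(C#N)[CH2:1][N:8]1c1ccc(-c2ccccc2Cl)cc1`

The bonds that have to change are C6-C1 and N8-C1, in the reaction `N#C[C:6]1(C#N)[CH2:1][N:8]1c1ccc(-c2ccccc2Cl)cc1>>N#C[C-:6](C#N)[N+:8](c1ccc(-c2ccccc2Cl)cc1)=[CH2:1]`. C6-C1 breaks. N8-C1 rises to a double bond. No bond forms between atoms that stood apart, and these two are the entire change as drawn.

What is the starting structure? It is an aziridine, a three-membered ring of one nitrogen and two carbons. In that ring C6 carries two cyano groups, C1 is a plain methylene, and N8 carries a biphenyl unit. The ring of that unit bound to N8 holds the second ring in the para position, and the second ring has a chlorine ortho to the link between the two rings.

What does the product look like? The ring is gone, and an open chain of three atoms runs from C1 through N8 to C6. C1 is now a methylene end, joined to N8 by a double bond. N8 bears a formal positive charge and C6 a formal negative charge, so the product as drawn is an azomethine ylide. The reactant has no formal charges, while the product has two that cancel.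

Where do the electrons go in the drawing? When C6-C1 breaks, its electron pair stays on C6. The lone pair of N8 becomes the second bond to C1.

What stays as it was? Both cyano groups remain on C6, and the biphenyl unit remains on N8. Nothing joins and nothing leaves, so the two structures are isomers.

What does it take to reach the saddle point between these two structures?

No structure was relaxed in a solvent: each number there rests on single points at the gas-phase geometries and is set against the gas phase; energies are electronic, at B3LYP-D3(BJ)/def2-SVP, the barrier counted from the minimum at the reactant end of the path; 0.5 kcal/mol or less counts as about the same. The calculation finds a barrier of 24.4 kcal/mol in the gas phase for this opening of the ring.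

In acetonitrile the conductor-like model lowers the barrier by 2.0 kcal/mol and SMD lowers it by 1.9 kcal/mol. In toluene the conductor-like model lowers the barrier by 0.9 kcal/mol and SMD lowers it by 1.3 kcal/mol. In the conductor-like model the barrier comes out 1.1 kcal/mol lower in acetonitrile than in toluene.

By charge is meant the IAO charge. The labelled atoms as drawn are C6, C1 and N8, and at them C6-C1 breaks and N8-C1 rises to a double bond. Signs aside, the labelled atoms bear 0.15 e less charge at the transition state than at the reactant end of the path. Take 100 steps computed alike whose labelled atoms bear over 0.10 e less charge, signs aside, at the transition state: acetonitrile in the conductor-like model lowers the barrier in 30 of them, leaves it about the same in 35 and raises it in 35; this step is among the 30 with the lower barrier; in SMD acetonitrile lowers this step's barrier. On the same geometries the more reliable ωB97M-V/def2-TZVP gives this step a gas-phase barrier of 32.5 kcal/mol.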